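The question: how does the step `C[C@@H:3]([O:2][CH:8]=[CH2:7])[C:6]#[C:9]c1ccco1>>C[CH:3]=[C:6]=[C:9](c1ccco1)[CH2:7][CH:8]=[O:2]` run, bond by bond, and how high is its barrier?

C3 carries a methyl group and a hydrogen, and it links O2 to the alkyne carbon C6. The other alkyne carbon, C9, carries the furan ring. O2 is also bonded to C8, which is doubly bonded to the methylene end C7. On the right of the arrow, C7-C9 is a new bond and O2-C3 is lost. C8-O2 rises to a double bond, C3-C6 rises to a double bond, C6-C9 drops from a triple to a double bond, and C7-C8 drops to a single bond. The reacting atoms form a ring of six atoms at the transition state.

As drawn, from left to right, this step is a propargyl Claisen-type [3,3]-sigmatropic rearrangement to an allene.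

In the computed transition state, the group on the carbon losing its bond to oxygen is pseudo-equatorial: seen along the breaking bond, it lies farther than that carbon's hydrogen from the carbon beyond the oxygen; the pseudo-axial arrangement was not computed, so this barrier is that of the pseudo-equatorial arrangement alone and is not shown to be the reaction's lowest.

From these structures one would expect the six atoms to shift their bonds through a single cyclic transition state with no intermediate. The forecaster reasoned that the methyl group on C3 and the adjacent alkyne would help that carbon bear a partial positive charge as O2-C3 stretched. The forecaster argued that the new carbonyl at O2 should act as a favourable sink. The forecaster thought that the furan ring on C9 would push the forming bond towards the product side. O2-C3 was therefore expected to change before C7-C9 along the path. The forecaster judged that the strongly exothermic change should keep the transition state from being late. It reasoned that the stretched O2-C3 should keep the transition state from being very early. A central transition state was expected. The forecaster reasoned that the methyl group on C3 and the conjugating furan ring should lower the barrier somewhat.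

Unless something else is named, an energy here is an electronic energy at B3LYP-D3(BJ)/def2-SVP in the gas phase, and a barrier is counted from the minimum at the reactant end of the path. Bond orders are Wiberg bond orders in the IAO basis.

How many stages does the path have? The blind forecast that the path would run in one stage holds: the path has a single stage.

For C7-C9 and O2-C3 on the climb, 24% into the stretch of the path in which the bonds change, the electronic energy at B3LYP-D3(BJ)/def2-SVP in the gas phase stands at 23.0 kcal/mol above the minimum at the reactant end of the path; C7-C9 is 2.45 Å long (bond order 0.14), O2-C3 is 1.73 Å long (0.63).

Where does the transition state lie? The transition state comes at 38% of the stretch of the path in which the bonds change. The blind forecast that the transition state would be central holds: judged by how far the bond changes have come at the transition state, 41% on average (under 40% early, over 60% late), the transition state is central; the per cent of the stretch says where it lies on the way, which is another measure.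

Do C7-C9 and O2-C3 change together or one after the other? O2-C3 is half changed at 36% of the stretch of the path in which the bonds change, and C7-C9 is half changed at 55% of that stretch. O2-C3 is further along than C7-C9 at the transition state. On the sequence, the blind forecast that O2-C3 would change before C7-C9 along the path has the numbers leaning in its favour: they put O2-C3 ahead, though not by enough on every measure for a firm call.

How high is the barrier? The calculation gives a 31.5 kcal/mol barrier in electronic energy above the minimum at the reactant end of the path at ωB97M-V/def2-TZVP//B3LYP-D3(BJ)/def2-SVP in the gas phase. The path itself carries a 25.8 kcal/mol barrier in electronic energy above the minimum at the reactant end of the path at B3LYP-D3(BJ)/def2-SVP in the gas phase. The blind forecast of 27.0 kcal/mol for the barrier in electronic energy above the minimum at the reactant end of the path at B3LYP-D3(BJ)/def2-SVP in the gas phase lies 1.2 kcal/mol over the calculated value and counts as a hit.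

Beyond the transition state, for C7-C9 and O2-C3, 76% into the stretch of the path in which the bonds change, the electronic energy at B3LYP-D3(BJ)/def2-SVP in the gas phase stands at 9.5 kcal/mol above the minimum at the reactant end of the path; C7-C9 is 1.83 Å long (bond order 0.75), O2-C3 is 2.23 Å long (0.10).

At 76% of that stretch the path is not yet at its end: the energy there lies 31.0 kcal/mol above the minimum at the product end of the path. The step has a reaction energy in electronic energy between the minima at the two ends of the path at B3LYP-D3(BJ)/def2-SVP in the gas phase that comes to -21.5 kcal/mol.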